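Question: which bonds have to be made and broken in `CC(=O)[C:5]#[N+:2][O-:7].c1csc([C:8]#[CH:1])c1>>CC(=O)[c:5]1[n:2][o:7][c:8](-c2cccs2)[cH:1]1`, what barrier does this step have, and where does that barrier stand in its class?

The step drawn here, read from left to right, is a 1,3-dipolar cycloaddition of a nitrile oxide to an alkyne.

The two bonds to be made are C5-C1 and O7-C8; as drawn, no bond is broken. The nitrile oxide `CC(=O)[C:5]#[N+:2][O-:7]` has a triple bond between C5 and N2, with the formal positive charge on N2 and the formal negative charge on the terminal oxygen O7. C5 bears an acetyl group. The alkyne `[CH:1]#[C:8]c1cccs1` has a triple bond between C1 and C8. C1 is the terminal carbon and carries one hydrogen, while C8 is attached to a thiophene ring at the ring carbon next to sulfur. The product `CC(=O)[c:5]1[cH:1][c:8](-c2cccs2)[o:7][n:2]1` is an isoxazole, a five-membered ring that runs C5, N2, O7, C8, C1. The former triple bonds C5-N2 and C1-C8 are ring bonds in it, and N2 and O7 carry no formal charge. The acetyl group stands on the ring carbon next to nitrogen, and the thiophene ring stands on the ring carbon next to oxygen.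

All barriers rest on electronic energies from B3LYP-D3(BJ)/def2-SVP; nothing was optimised in a solvent model: the gas-phase geometries are kept, and the energy in such a model is computed on them as they are; as its zero a barrier has the separated molecules. This step's barrier is 3.8 kcal/mol in the gas phase and 5.7 kcal/mol in a conductor-like polarizable continuum model of acetonitrile, a shift of +1.9 kcal/mol with the change of medium. Looking at all 285 counted steps of this class, the barrier shifts by a median of +2.0 kcal/mol, in eight of ten steps by +1.1 kcal/mol to +2.9 kcal/mol; this step belongs to those counted and lies within that span. With a further step of the class in view, its barrier in the gas phase plus 2.0 kcal/mol stands for the one in the conductor-like model of acetonitrile; the margin that goes with the estimate is 0.9 kcal/mol (so far does the span reach from its median); such a margin leaves the continuum model's own error aside. For the step at hand, 3.8 kcal/mol plus 2.0 kcal/mol gives 5.8 kcal/mol, beside 5.7 kcal/mol computed in the conductor-like model of acetonitrile; the two lie 0.1 kcal/mol apart, inside the margin; with nothing added the gap would be 1.9 kcal/mol. With the geometries unchanged, a better level, ωB97M-V/def2-TZVP, gives this step a gas-phase barrier of 11.5 kcal/mol.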